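What exactly is "the barrier" of this step, when several different numbers can be quoted for one saddle point?

Good question, and we begin with the structures. The step as drawn is `c1csc([C:9]#[N+:7][O-:5])c1.C1CC1[CH:4]=[CH2:8]>>c1csc([C:9]2=[N:7][O:5][C@H:4](C3CC3)[CH2:8]2)c1`. On the left, C9 carries a thiophene ring, a five-membered ring with one sulfur atom, and it is triply bonded to N7. N7 bears the positive charge, and O5, the oxygen on N7, bears the negative one. In the partner, C4 carries a cyclopropyl ring, while C8 is a methylene end of the double bond. On the right, C9-C8 forms and O5-C4 forms, so a ring closes through C9, N7, O5, C4 and C8. C8-C4 drops to a single bond, and C9-N7 is drawn as a double bond. The step drawn here, read from left to right, is a 1,3-dipolar cycloaddition of a nitrile oxide to an alkene. At the saddle point these reacting atoms form a ring of five atoms.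

How high does the saddle point lie? From which starting point is that height counted? What happens to the number when the method of the energy changes, and what happens when a solvent continuum is added?

Let us fix the convention: what follows is electronic energy at ωB97M-V/def2-TZVP on geometries from B3LYP-D3(BJ)/def2-SVP in the gas phase, with each barrier counted from the separated molecules, wherever nothing else is named. For this step the calculation finds a barrier that comes to 12.8 kcal/mol above the separated molecules, in electronic energy at ωB97M-V/def2-TZVP//B3LYP-D3(BJ)/def2-SVP in the gas phase.

The two partners also form a complex, a minimum at the reactant end of the path. That minimum offers a second starting point. The same saddle point carries a barrier that comes to 17.8 kcal/mol above the complex of the two partners, in electronic energy at ωB97M-V/def2-TZVP//B3LYP-D3(BJ)/def2-SVP in the gas phase. How far apart do the two zeros lie at the level used for the geometries? Counted from the complex of the two partners the barrier in electronic energy at B3LYP-D3(BJ)/def2-SVP in the gas phase is 6.8 kcal/mol higher than counted from the separated molecules. The depth of the complex is no sharp number here: in a double-zeta basis close partners borrow each other's basis functions, and that lowers both the complex and the transition state by a few kcal/mol against the separated molecules.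

Now hold the geometries fixed and change the method of the energy. Which values come out? On the geometries optimised at B3LYP-D3(BJ)/def2-SVP, the saddle point's and those of the minima on both sides, the barrier in electronic energy above the separated molecules in the gas phase comes to 8.3 kcal/mol at B3LYP-D3(BJ)/def2-SVP, 15.4 kcal/mol at M06-2X/def2-TZVP, 8.8 kcal/mol at PBE0-D3(BJ)/def2-SVP, 14.5 kcal/mol at ωB97X-D/def2-TZVP and 12.8 kcal/mol at ωB97M-V/def2-TZVP.

Take the geometry's own level as the reference for each method in turn. From B3LYP-D3(BJ)/def2-SVP to M06-2X/def2-TZVP//B3LYP-D3(BJ)/def2-SVP the barrier, counted from the separated molecules, rises by 7.1 kcal/mol; both barriers are in electronic energy in the gas phase. In the next comparison, from B3LYP-D3(BJ)/def2-SVP to ωB97X-D/def2-TZVP//B3LYP-D3(BJ)/def2-SVP the barrier, counted from the separated molecules, rises by 6.2 kcal/mol; both barriers are in electronic energy in the gas phase. One more comparison remains: from B3LYP-D3(BJ)/def2-SVP to PBE0-D3(BJ)/def2-SVP//B3LYP-D3(BJ)/def2-SVP the barrier, counted from the separated molecules, moves by 0.5 kcal/mol: the two values count as about the same; both barriers are in electronic energy in the gas phase.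

What happens once a continuum surrounds the molecules? Two models of one solvent come first, then a second solvent. In the first model, the barrier, counted from the separated molecules, moves by 0.6 kcal/mol on the way from the gas phase into a conductor-like polarizable continuum model of toluene, at B3LYP-D3(BJ)/def2-SVP, in electronic energy: the two values count as about the same. In the second model, the barrier, counted from the separated molecules, rises by 1.3 kcal/mol on the way from the gas phase into the SMD (solvation model based on density) continuum model of toluene, at B3LYP-D3(BJ)/def2-SVP, in electronic energy. For the other solvent, the barrier, counted from the separated molecules, rises by 1.1 kcal/mol on the way from the gas phase into a conductor-like polarizable continuum model of acetonitrile, at B3LYP-D3(BJ)/def2-SVP, in electronic energy.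

Where does the step lead? The step shows a reaction energy that comes to -37.6 kcal/mol between the minima at the two ends of the path, in electronic energy at B3LYP-D3(BJ)/def2-SVP in the gas phase. It ends with a reaction energy that comes to -47.0 kcal/mol between the minima at the two ends of the path, in electronic energy at ωB97M-V/def2-TZVP//B3LYP-D3(BJ)/def2-SVP in the gas phase.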